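As drawn, the diene `C[C:7](=[CH2:2])[C:5](F)=[CH2:3]` has two unlike halves. Its methylene end C2 is bonded to C7, which bears the methyl group, and its methylene end C3 is bonded to C5, which bears the fluorine. The second molecule, `c1coc(C[CH:4]=[O:1])n1`, is an aldehyde: O1 is doubly bonded to C4, and C4 bears one hydrogen and a methylene linker to the oxazole ring. Each end of the diene can bond to either end of the carbonyl group, and a six-membered ring closes either way.

Path 2 is the reaction `C[C:7](=[CH2:2])[C:5](F)=[CH2:3].c1coc(C[CH:4]=[O:1])n1>>C[C:7]1=[C:5](F)[CH2:3][O:1][C@@H:4](Cc2ncco2)[CH2:2]1`. In it C2-C4 and C3-O1 form, C4-O1, C2-C7 and C3-C5 drop to single bonds, and C7-C5 rises to a double bond. Path 1 forms the same bonds; its transition state is endo, that of path 2 exo. Path 3 is the reaction `C[C:7](=[CH2:2])[C:5](F)=[CH2:3].c1coc(C[CH:4]=[O:1])n1>>C[C:7]1=[C:5](F)[CH2:3][C@H:4](Cc2ncco2)[O:1][CH2:2]1`. Here C3-C4 and C2-O1 form, C4-O1, C2-C7 and C3-C5 drop to single bonds, and C5-C7 rises to a double bond. Path 4 forms the same bonds; its transition state is exo, that of path 3 endo. Within each pair of paths, the drawn product and the one with the other configuration at C4 are mirror images, and each path gives both.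

The forecaster reasoned that the carbon-carbon bond to C4 would form well ahead of the carbon-oxygen bond. Positive character would then build on the internal carbon next to the reacted diene end. With C3 bonded to C4 that character would sit on C5, and the forecaster assumed that a fluorine lone pair should stabilize it more than a methyl group would, but that is true only of π donation: overall, methyl usually stabilizes a cation better than fluorine does. The forecaster also thought that fluorine would enlarge the frontier orbital lobe at C3. Path 3 and path 4 should therefore lie below path 1 and path 2. The forecaster argued that the methylene linker would offer no conjugated system to an endo arrangement. It reasoned that an exo arrangement would keep that branch clear of the methyl and fluoro groups and lie below endo within each pair. The forecaster expected that path 4 would have the lowest barrier, then path 3, then path 2, with path 1 the highest.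

Unless something else is named, an energy here is an electronic energy at ωB97M-V/def2-TZVP on geometries from B3LYP-D3(BJ)/def2-SVP in the gas phase and a barrier is counted from the separated molecules. The blind forecast that the barriers would rise in the order path 4, path 3, path 2 and path 1 holds as far as the calculation tells them apart: in rising order of the barrier in electronic energy above the separated molecules at ωB97M-V/def2-TZVP//B3LYP-D3(BJ)/def2-SVP in the gas phase: path 3, 22.2 kcal/mol, and path 4, 22.3 kcal/mol, about the same; path 1, 24.8 kcal/mol, and path 2, 25.0 kcal/mol, about the same.

At each transition state the reacting atoms form a ring of six atoms. For the description of these structures, by bond order is meant the Wiberg bond order in the IAO basis, by charge the IAO charge, at B3LYP-D3(BJ)/def2-SVP. Path 2 shows C2-C4 at 1.98 Å and C3-O1 at 2.10 Å at the transition state of path 2, and at the transition state of path 2, C3-O1 is less advanced than C2-C4. On path 1 the optimised structure has C2-C4 at 1.99 Å and C3-O1 at 2.11 Å at the transition state of path 1, and at the transition state of path 1, C2-C4 is further along than C3-O1. Path 3 shows C3-C4 at 1.97 Å and C2-O1 at 2.10 Å at the transition state of path 3, and at the transition state of path 3, C3-C4 is further along than C2-O1. Path 4 has C3-C4 at 2.00 Å and C2-O1 at 2.09 Å at the transition state of path 4, and at the transition state of path 4, C3-C4 is further along than C2-O1. In the calculation, the transition state is central in all four paths.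

The charges on C2 and C3 come next. Path 2 carries -0.30 e on C2 at the transition state of path 2 and -0.18 e on C3. Path 1 carries -0.29 e on C2 at the transition state of path 1 and -0.18 e on C3. Path 3 carries -0.32 e on C3 at the transition state of path 3 and -0.15 e on C2. Path 4 carries -0.34 e on C3 at the transition state of path 4 and -0.13 e on C2.

The whole series covers a range of 2.8 kcal/mol between the lowest and the highest value of the barrier in electronic energy above the separated molecules at ωB97M-V/def2-TZVP//B3LYP-D3(BJ)/def2-SVP in the gas phase in the series. Across the two sets of bonds, the barrier in electronic energy above the separated molecules at ωB97M-V/def2-TZVP//B3LYP-D3(BJ)/def2-SVP in the gas phase of path 2 lies 2.8 kcal/mol above that of path 3. Within the set that forms C3-C4, the barrier in electronic energy above the separated molecules at ωB97M-V/def2-TZVP//B3LYP-D3(BJ)/def2-SVP in the gas phase of path 4 and that of path 3 lie 0.1 kcal/mol apart, which counts as about the same. Path 3 and path 4 lie too close to name a winner.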